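`CC/[CH:9]=[N+:7](/C)[CH2-:4].C/[CH:8]=[CH:1]\C(F)(F)F`

Five atoms, C4, N7, C9, C1 and C8, make up the ring in which the bonds change in `CC/[CH:9]=[N+:7](/C)[CH2-:4].C/[CH:8]=[CH:1]\C(F)(F)F>>CC[C@@H:9]1[N:7](C)[CH2:4][C@@H:8](C)[C@H:1]1C(F)(F)F`. As drawn, from left to right, this step is a 1,3-dipolar cycloaddition of an azomethine ylide to an alkene. Partner A is `[CH2-:4]/[N+:7](C)=[CH:9]\CC`, which bears C4, N7 and C9, and partner B is `C/[CH:8]=[CH:1]\C(F)(F)F`, which bears C1 and C8.

Now read the drawing atom by atom. C9 carries an ethyl group and is doubly bonded to N7. N7 bears a methyl group and a formal positive charge, and C4 is a methylene end with a formal negative charge. In partner B, C8 carries a methyl group, C1 carries the trifluoromethyl group, and a double bond joins the two. Two bonds form, C9-C1 and C4-C8. C9-N7 drops to a single bond, and C1-C8 drops to a single bond. The product is a five-membered ring with N7 as its one nitrogen.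

What has to be known? How far apart do the atoms of each new bond stand at the transition state, and has one new bond come further than the other? Which partner gives up electrons? What does it cost to bend each partner into shape?

Take the geometry. This transition state is endo, with the methyl group on the alkene as the reference group. The optimised structure has lengths of 2.56 Å for C9-C1 and 2.50 Å for C4-C8 at the transition state. The finished ring has a C9-C1 distance of 1.55 Å at the product end of the path and a C4-C8 distance of 1.54 Å.

How much bond is there at those distances? Charges are IAO charges and bond orders are Wiberg bond orders in the IAO basis, at B3LYP-D3(BJ)/def2-SVP. C9-C1 has covered 15% of the way to its product bond order at the transition state, and C4-C8 has covered 20% of the way to its product bond order. C4-C8 and C9-C1 are about equally far along at the transition state. The bonds of the drawn double bonds appear as C9-N7 with a bond order of 1.36 at the transition state and C1-C8 with a bond order of 1.64. Where does that place the saddle point on the path? The saddle point is early, and the path runs in one stage.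

Which way does the charge go? Partner A has given up 0.19 e of charge at the transition state, and partner B has taken up 0.19 e of charge at the transition state. Which pair of frontier orbitals lies closer? The gap from the HOMO of partner B to the LUMO of partner A at B3LYP-D3(BJ)/def2-SVP, 7.8 eV, is larger than the gap from the HOMO of partner A to the LUMO of partner B at B3LYP-D3(BJ)/def2-SVP, 3.4 eV.

Energies come next. The level is ωB97M-V/def2-TZVP//B3LYP-D3(BJ)/def2-SVP in the gas phase, the energies are given in free energy (low modes after Grimme, 1 M) and a barrier is counted from the complex of the two partners, unless something else is named. Bending the two partners into their saddle-point shapes has a price: the electronic distortion energy of partner A at B3LYP-D3(BJ)/def2-SVP in the gas phase, 6.2 kcal/mol, is larger than that of partner B, 4.8 kcal/mol. Against that price stands an electronic interaction energy of -18.5 kcal/mol between the two distorted partners at the transition state at B3LYP-D3(BJ)/def2-SVP in the gas phase.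

How high is the climb from the complex? The calculation gives a 4.7 kcal/mol barrier above the complex of the two partners, in free energy (low modes after Grimme, 1 M) at ωB97M-V/def2-TZVP//B3LYP-D3(BJ)/def2-SVP in the gas phase. And where does the step end? The path closes with a reaction energy that comes to -58.8 kcal/mol between the minima at the two ends of the path, in free energy (low modes after Grimme, 1 M) at ωB97M-V/def2-TZVP//B3LYP-D3(BJ)/def2-SVP in the gas phase.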